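`CCC[C:5]#[N+:9][S-:2].c1cc([C:3]#[CH:7])co1`

Two bonds have to be made, and none is drawn as breaking: C5-C7 forms between the carbon end of a three-atom chain and the terminal carbon of an ethynyl group, and S2-C3 forms between the sulfur end of that chain and the ethynyl carbon attached to a furan ring. The whole change is `CCC[C:5]#[N+:9][S-:2].c1cc([C:3]#[CH:7])co1>>CCC[c:5]1[n:9][s:2][c:3](-c2ccoc2)[cH:7]1`.

One reactant is `CCC[C:5]#[N+:9][S-:2]`. Its reacting unit runs from C5 through N9 to S2. C5 is joined to N9 by a triple bond, N9 carries a formal positive charge, and S2, a terminal atom bonded to N9 alone, carries a formal negative charge, which leaves the molecule neutral overall. A straight propyl chain stands on C5.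

The other reactant is `c1cc([C:3]#[CH:7])co1`, a furan bearing an ethynyl group. C3 and C7 are joined by a triple bond; C3 carries the furan ring and C7 carries one hydrogen. The ring carbon bonded to C3 is separated from the ring oxygen by one further ring carbon.

The product `CCCc1cc(-c2ccoc2)sn1` is an isothiazole, a ring of five atoms. In its labelled form, `CCC[c:5]1[n:9][s:2][c:3](-c2ccoc2)[cH:7]1`, S2 is bonded to N9 and C3, and C5 is bonded to N9 and C7. C5-N9 and C7-C3, drawn as triple bonds in the reactants, are ring bonds in the product. The propyl chain stays on C5, next to N9 and C7. The furan ring stays on C3, next to S2 and C7, attached through the same ring carbon as in the reactant. C7 keeps its hydrogen and stands between the two substituted ring carbons.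

For this reaction's class there is a card, counted over 41 reactions that we computed ourselves; as drawn, each is a 1,3-dipolar cycloaddition of a nitrile sulfide to an alkyne, and each has a path that joins its two ends; all of them are computed here along the path that bonds the substituted carbon of the alkyne to the sulfur end of the dipole, and pair a nitrile sulfide with a terminal alkyne. The level is ωB97M-V/def2-TZVP//B3LYP-D3(BJ)/def2-SVP in the gas phase, the energies are electronic, and a barrier counts from the separated molecules. On the card the middle eight tenths of the barriers run from 5.6 kcal/mol to 11.5 kcal/mol, around a median of 8.4 kcal/mol. With each member left out in turn, the median of the others misses its barrier by 1.9 kcal/mol on the mean and comes within two kcal/mol for 44% of them. This reaction's own estimate, made without it, is 8.4 kcal/mol. The barrier from the calculation itself is 12.0 kcal/mol. Among the card's barriers this one lies over the upper end of the span that holds eight of ten. The estimate missed by 3.6 kcal/mol, too low; that is larger than the card's mean error of 1.9 kcal/mol. At the saddle point, C5-C7: between 2.16 Å and 2.36 Å in eight of ten of the card's reactions, 2.24 Å by the card's estimate, 2.24 Å in the calculation; S2-C3: between 2.71 Å and 3.32 Å in eight of ten of the card's reactions, 2.84 Å by the card's estimate, 2.90 Å in the calculation. As judged by how far its bonds have changed, the saddle point is early.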